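`CCC(=O)[C@H:7]1[CH2:1][C:3](C(F)(F)F)=[N:2]1`

Let us start with the one thing we change: the group on C7. In one member it is a propanoyl group, in the other a dimethoxymethyl group, and the rest of the two molecules is identical. We write the propanoyl member as `CCC(=O)[C@H:7]1[CH2:1][C:3](C(F)(F)F)=[N:2]1>>CCC(=O)/[CH:7]=[N:2]/[C:3](C(F)(F)F)=[CH2:1]` and the dimethoxymethyl member as `COC(OC)[C@H:7]1[CH2:1][C:3](C(F)(F)F)=[N:2]1>>COC(OC)/[CH:7]=[N:2]/[C:3](C(F)(F)F)=[CH2:1]`.

Each reactant is a four-membered ring with one carbon-nitrogen double bond and a trifluoromethyl group on the carbon of that double bond. Read across the arrow and the ring opens: C1-C7 breaks, N2-C7 rises to a double bond, C1-C3 rises to a double bond, and C3-N2 drops to a single bond. The product is an open chain with a methylene end. So the group we vary stands directly on C7, an atom that loses a bond.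

What does the swap do to the height of the barrier? What happens at the breaking bond, right beside the group? Where does each step end?

We need energies now. Energies are given in electronic energy at ωB97M-V/def2-TZVP//B3LYP-D3(BJ)/def2-SVP in the gas phase, unless something else is named, and a barrier is counted from the reactant at its lowest located minimum. Take the barrier itself. In the calculation, going from the propanoyl member to the dimethoxymethyl member raises the barrier in electronic energy above the reactant at its lowest located minimum at ωB97M-V/def2-TZVP//B3LYP-D3(BJ)/def2-SVP in the gas phase by 2.3 kcal/mol, from 35.5 kcal/mol to 37.8 kcal/mol.

Now we look at each saddle point. The propanoyl group holds a carbonyl group, and the propanoyl member reaches an s-trans transition state: the oxygen of that carbonyl group lies on the side of its bond to C7 away from the forming double bond N2-C7. The dimethoxymethyl group carries two methoxy groups in that place.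

The group stands on C7. The bond to ask about next is C1-C7, the one that breaks. How long is it at the saddle point in each member? C1-C7 at the transition state of the propanoyl member, 2.11 Å, and that bond at the transition state of the dimethoxymethyl member, 2.10 Å, are about the same.

Next comes the position of the saddle point along the path, and for that we speak of bond orders: bond orders are Wiberg bond orders in the IAO basis, at B3LYP-D3(BJ)/def2-SVP. The transition state is central in both members.

Then the other end of the path: where does the ring opening leave each member? The reaction energy in electronic energy between the separate, relaxed molecules of the two sides at ωB97M-V/def2-TZVP//B3LYP-D3(BJ)/def2-SVP in the gas phase for the propanoyl member, -4.0 kcal/mol, is lower than that for the dimethoxymethyl member, -2.0 kcal/mol.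

One further pair of barriers goes on the board. The barrier in electronic energy above the reactant at its lowest located minimum at B3LYP-D3(BJ)/def2-SVP in the gas phase for the dimethoxymethyl member, 35.4 kcal/mol, is higher than that for the propanoyl member, 31.7 kcal/mol.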